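Look at the reaction on the board, `Clc1ccccc1[N:2]=[N+:1]=[N-:8].COC(=O)[CH:6]=[CH2:3]>>COC(=O)[C@H:6]1[N:2](c2ccccc2Cl)[N:1]=[N:8][CH2:3]1`, and ask what sits on the reacting atoms. N2 of the azide carries the aryl ring, with a chlorine ortho to the azide group. N8 is the terminal nitrogen and carries no substituent. C6 of the alkene carries the methyl ester group, and C3 is a bare methylene end. Which bonds must form? N2-C6 and N8-C3 form, and the product carries a five-membered ring. The step drawn here, read from left to right, is a 1,3-dipolar cycloaddition of an azide to an alkene.

What would you forecast from these structures alone? The forecaster reasoned that the ester group should polarise the alkene and lower its empty orbital. It judged that the ortho chlorine should raise the barrier slightly. The forecaster concluded that the ester group should bring the barrier down. On the energy of the whole step, the forecaster argued that two pi bonds should become two sigma bonds, and that the azide should give up some stabilisation on the way. It expected a downhill step.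

Now you need a convention. Unless something else is named, barriers are counted from the separated molecules and given in electronic energy, in the gas phase, at ωB97M-V/def2-TZVP//B3LYP-D3(BJ)/def2-SVP. So how high is the barrier? The calculation arrives at a barrier that comes to 14.3 kcal/mol in electronic energy above the separated molecules at ωB97M-V/def2-TZVP//B3LYP-D3(BJ)/def2-SVP in the gas phase. The blind forecast of 19.0 kcal/mol for the barrier in electronic energy above the separated molecules at ωB97M-V/def2-TZVP//B3LYP-D3(BJ)/def2-SVP in the gas phase lies 4.7 kcal/mol over the calculated value.

Now walk through the kinds of energy, starting from that bare electronic value. Zero-point energy brings you to a barrier that comes to 15.6 kcal/mol in electronic energy with zero-point energy above the separated molecules at ωB97M-V/def2-TZVP//B3LYP-D3(BJ)/def2-SVP in the gas phase. Enthalpy gives a barrier that comes to 14.9 kcal/mol in enthalpy above the separated molecules at ωB97M-V/def2-TZVP//B3LYP-D3(BJ)/def2-SVP in the gas phase. Free energy comes next, with a barrier that comes to 29.5 kcal/mol in free energy (harmonic, 1 atm) above the separated molecules at ωB97M-V/def2-TZVP//B3LYP-D3(BJ)/def2-SVP in the gas phase. Treat the low modes after Grimme and you have a barrier that comes to 30.1 kcal/mol in free energy (low modes after Grimme, 1 atm) above the separated molecules at ωB97M-V/def2-TZVP//B3LYP-D3(BJ)/def2-SVP in the gas phase.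

What about the standard state? The standard state of a free energy says at which concentration each species is taken, and for dissolved molecules the convention is unit molarity. On that scale the harmonic treatment yields a barrier that comes to 27.6 kcal/mol in free energy (harmonic, 1 M) above the separated molecules at ωB97M-V/def2-TZVP//B3LYP-D3(BJ)/def2-SVP in the gas phase. The Grimme treatment of the low modes yields a barrier that comes to 28.2 kcal/mol in free energy (low modes after Grimme, 1 M) above the separated molecules at ωB97M-V/def2-TZVP//B3LYP-D3(BJ)/def2-SVP in the gas phase.

From where do you count? So far the zero has been the separated molecules. Take the other zero and you read a barrier that comes to 21.3 kcal/mol in electronic energy above the complex of the two partners at ωB97M-V/def2-TZVP//B3LYP-D3(BJ)/def2-SVP in the gas phase. The same zero, taken in free energy on the molar scale, carries a barrier that comes to 24.1 kcal/mol in free energy (harmonic, 1 M) above the complex of the two partners at ωB97M-V/def2-TZVP//B3LYP-D3(BJ)/def2-SVP in the gas phase.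

Where does the step lead? The step has a -30.4 kcal/mol reaction energy in electronic energy between the separate, relaxed molecules of the two sides at ωB97M-V/def2-TZVP//B3LYP-D3(BJ)/def2-SVP in the gas phase. The blind forecast of -30.0 kcal/mol for the reaction energy in electronic energy between the separate, relaxed molecules of the two sides at ωB97M-V/def2-TZVP//B3LYP-D3(BJ)/def2-SVP in the gas phase lies 0.4 kcal/mol over the calculated value and counts as a hit. The path has a -20.9 kcal/mol reaction energy in electronic energy between the minima at the two ends of the path at ωB97M-V/def2-TZVP//B3LYP-D3(BJ)/def2-SVP in the gas phase. The geometry level has a -15.4 kcal/mol reaction energy in electronic energy between the minima at the two ends of the path at B3LYP-D3(BJ)/def2-SVP in the gas phase.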